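Which bonds have to be made and broken in `C1=C([C@H]2C[C@@](CO[C@H]2c2c[c:8]c(OC[CH:4]=[CH2:3])c(c2)C)(CO)C1)C>>[C@H]1(c2c[c:8]3c(OC[C@H:4]3[CH2:3])c(C)c2)[C@@H]2C[C@@](CO)(CC=C2C)CO1`? You can read it off the drawing: C4-C8 forms, and no bond breaks outright. C3-C4, the double bond of the allyl group, drops to a single bond, and C3 becomes a methylene end that carries the unpaired electron. In kind, the step is an attack of an aryl radical on an allyl group that closes a five-membered ring.

What sits on the reacting atoms? In the reactant, C8 is a carbon of the benzene ring, and it bears the unpaired electron. The ring carbon next to it holds the ether oxygen, and that oxygen is tied through one methylene group to C4. C3 is the terminal carbon of the allyl group, with two hydrogens. The oxygen-bearing carbon has a methyl-bearing ring carbon as its other neighbour, and the bicyclic part is bonded opposite it in the benzene ring. The new ring in the product holds five atoms, one of them oxygen.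

So, at the saddle point, how far apart are C4 and C8, and what has become of the double bond? Take the double bond, where the computation gives C3-C4 of length 1.32 Å at the reactant end and a C3-C4 distance of 1.34 Å at the transition state. The forming bond shows C4-C8 at 2.31 Å in the transition structure. The two bonds of the product come out at a C4-C8 distance of 1.52 Å at the product end and a C3-C4 distance of 1.48 Å at the end of the path.

Now, how high is the climb? For the energies, the scale is gas-phase electronic energy, from the path's first minimum. The source of the energies and structures is a neural network potential, OrbMol v2. Computed, the climb comes to a barrier of 2.9 kcal/mol. And where does the step finish? The calculation returns a -34.1 kcal/mol reaction energy between the two end minima. The path started from one initial conformer. The potential was built to copy ωB97M-V in def2-TZVPD.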